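`CC(C)(C)[N+:1]([B-:9](F)(F)[CH2:8][CH:4]=[CH2:6])=[CH2:7]`

What does exchanging the tert-butyl group on N1 of `CC(C)(C)[N+:1]([B-:9](F)(F)[CH2:8][CH:4]=[CH2:6])=[CH2:7]>>CC(C)(C)[N:1]([B:9](F)F)[CH2:7][CH2:6][CH:4]=[CH2:8]` for a (methoxycarbonyl)methyl group, as in `COC(=O)C[N+:1]([B-:9](F)(F)[CH2:8][CH:4]=[CH2:6])=[CH2:7]>>COC(=O)C[N:1]([B:9](F)F)[CH2:7][CH2:6][CH:4]=[CH2:8]`, do to the barrier and the transition state of this step?

Six atoms make up the ring in which the bonds change: N1, C7, C6, C4, C8 and B9, arranged as a chair at the transition state. In the reactant N1 carries a formal positive charge, is double-bonded to C7 and singly bonded to B9. B9 carries a formal negative charge, two fluorine atoms and an allyl chain that runs through C8 and C4 to C6, with the double bond between C4 and C6. Around the ring, C6-C7 forms and C8-B9 breaks, N1-C7 drops to a single bond, C6-C4 drops to a single bond, and C4-C8 rises to a double bond.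

The group that varies stands outside the ring, bonded directly to the ring atom N1. N1 is the neighbour of C7, the atom that receives the new bond, and of B9, the atom that gives up C8. The tert-butyl group joins N1 through a carbon bearing three methyl groups; the other group joins N1 through a methylene carbon bearing the ester group.

How high is the barrier in each member? How far has the breaking bond come at each transition state? Where does each step end?

Unless the sentence names something else, read every energy as electronic energy at ωB97M-V/def2-TZVP on geometries from B3LYP-D3(BJ)/def2-SVP in the gas phase and every barrier as measured from the reactant at its lowest located minimum. In the calculation, going from the (methoxycarbonyl)methyl member to the tert-butyl member raises the barrier in electronic energy above the reactant at its lowest located minimum at ωB97M-V/def2-TZVP//B3LYP-D3(BJ)/def2-SVP in the gas phase by 4.5 kcal/mol, from 7.1 kcal/mol to 11.6 kcal/mol.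

Now the transition states. Bond orders are Wiberg bond orders in the IAO basis, at B3LYP-D3(BJ)/def2-SVP. B9 is bonded to N1, and the bond to ask about is C8-B9. Here C8-B9 has made 32% of its change in bond order at the transition state of the tert-butyl member, and C8-B9 has made 27% of its change in bond order at the transition state of the (methoxycarbonyl)methyl member. As for the bond at C7 and the balance between the two bonds, the two members are about the same in the mean share of their change in bond order that the two forming and breaking bonds have made, the share of its change in bond order that C6-C7 has made and the synchronicity, all at the transition state. Along the path, the transition state is early in both members.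

The step ends at `[CH2:8]=[CH:4][CH2:6][CH2:7][N:1]([B:9](F)F)C(C)(C)C` and `[CH2:8]=[CH:4][CH2:6][CH2:7][N:1](CC(=O)OC)[B:9](F)F`, in which C7 is bonded to C6, B9 keeps its two fluorine atoms beside N1, and the double bond lies between C4 and C8. At this end of the step, in the calculation, the reaction energy in electronic energy between the reactant and the product, each at its lowest located minimum at ωB97M-V/def2-TZVP//B3LYP-D3(BJ)/def2-SVP in the gas phase for the (methoxycarbonyl)methyl member, -27.0 kcal/mol, is lower than that for the tert-butyl member, -22.4 kcal/mol.

For the method that supplied the geometries, the barrier in electronic energy above the reactant at its lowest located minimum at B3LYP-D3(BJ)/def2-SVP in the gas phase for the (methoxycarbonyl)methyl member, 4.4 kcal/mol, is lower than that for the tert-butyl member, 8.3 kcal/mol.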